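In `O=c1o[cH:9][cH:4][c:3](-c2ccccc2)[cH:2]1` the phenyl group sits on C3, the ring oxygen on C9, and the ring carbonyl carbon next to C2; in `FC(F)(F)[C:5]#[CH:7]` the trifluoromethyl group sits on C5, and C7 carries a hydrogen. The product side is `O=C1O[C@H:9]2[CH:4]=[C:3](c3ccccc3)[C@@H:2]1[CH:7]=[C:5]2C(F)(F)F`, with C2-C7 and C9-C5 as new bonds. The step drawn here, read from left to right, is a Diels-Alder reaction of a 2-pyrone with an alkyne.

From these structures the forecaster judged the pyrone and the alkyne both electron-poor. It reasoned that such a pairing should have a barrier above that of a plain diene with a plain dienophile. The phenyl group on C3 was thought to soften the barrier slightly. The forecaster argued that the pyrone should give up its ring delocalization and that the forming bridged geometry should make alkynes poorer dienophiles than alkenes. The forecaster reasoned that trading pi bonds for two new sigma bonds should be strongly downhill, but that the lost delocalization and the locked bridge should eat into that. It expected a clearly exothermic reaction that would stop short of extreme.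

Barriers are counted from the separated molecules; unless something else is named they are given in electronic energy, in the gas phase, at ωB97M-V/def2-TZVP//B3LYP-D3(BJ)/def2-SVP. For this saddle point the calculation arrives at a barrier of 18.8 kcal/mol in electronic energy above the separated molecules at ωB97M-V/def2-TZVP//B3LYP-D3(BJ)/def2-SVP in the gas phase. The blind forecast of 27.0 kcal/mol for the barrier in electronic energy above the separated molecules at ωB97M-V/def2-TZVP//B3LYP-D3(BJ)/def2-SVP in the gas phase came out 8.2 kcal/mol too high.

The two partners also form a complex, and that minimum is a second starting point for the count. From it the calculation has a barrier of 25.1 kcal/mol in electronic energy above the complex of the two partners at ωB97M-V/def2-TZVP//B3LYP-D3(BJ)/def2-SVP in the gas phase. The distance between the two zeros can also be read at the level of the geometries. Counted from the complex of the two partners the barrier in electronic energy at B3LYP-D3(BJ)/def2-SVP in the gas phase is 8.2 kcal/mol higher than counted from the separated molecules. Keep basis-set superposition in mind: with a double-zeta basis, partners that sit close use each other's basis functions, so the complex and the saddle point both come out a few kcal/mol too low relative to the separated molecules.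

Now the geometries stay fixed, and only the method behind the energy changes. Across the methods, the barrier in electronic energy above the separated molecules in the gas phase, always with the saddle point and the minima on both sides as optimised at B3LYP-D3(BJ)/def2-SVP, comes to 14.2 kcal/mol at B3LYP-D3(BJ)/def2-SVP, 13.7 kcal/mol at B3LYP-D3(BJ)/6-31G(d), 19.2 kcal/mol at M06-2X/def2-TZVP, 17.8 kcal/mol at ωB97X-D/def2-SVP and 18.8 kcal/mol at ωB97M-V/def2-TZVP. Each alternative can then be set against the level of the geometries. In electronic energy in the gas phase, the change from B3LYP-D3(BJ)/def2-SVP to B3LYP-D3(BJ)/6-31G(d)//B3LYP-D3(BJ)/def2-SVP moves the barrier, counted from the separated molecules, by 0.5 kcal/mol, which counts as about the same. Next, in electronic energy in the gas phase, the change from B3LYP-D3(BJ)/def2-SVP to ωB97X-D/def2-SVP//B3LYP-D3(BJ)/def2-SVP raises the barrier, counted from the separated molecules, by 3.6 kcal/mol. Finally, in electronic energy in the gas phase, the change from B3LYP-D3(BJ)/def2-SVP to M06-2X/def2-TZVP//B3LYP-D3(BJ)/def2-SVP raises the barrier, counted from the separated molecules, by 5.0 kcal/mol.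

The step leads on to the product. The path closes with a reaction energy in electronic energy between the minima at the two ends of the path at ωB97M-V/def2-TZVP//B3LYP-D3(BJ)/def2-SVP in the gas phase that comes to -39.9 kcal/mol. The same two minima have a reaction energy in electronic energy between the minima at the two ends of the path at B3LYP-D3(BJ)/def2-SVP in the gas phase that comes to -36.9 kcal/mol. The step also has a reaction energy in electronic energy between the separate, relaxed molecules of the two sides at ωB97M-V/def2-TZVP//B3LYP-D3(BJ)/def2-SVP in the gas phase that comes to -46.6 kcal/mol. The blind forecast of -22.0 kcal/mol for the reaction energy in electronic energy between the separate, relaxed molecules of the two sides at ωB97M-V/def2-TZVP//B3LYP-D3(BJ)/def2-SVP in the gas phase came out 24.6 kcal/mol too high.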